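Bonds to make in `C/[N+:7]([CH2-:2])=[CH:3]\[C:1](C)=O.C[C:5]#[CH:4]>>C[N:7]1[CH2:2][C:5](C)=[CH:4][C@@H:3]1[C:1](C)=O`: C3-C4 and C2-C5. Bonds to break outright: none, as drawn.

Left side, slowly. `[CH2-:2]/[N+:7](C)=[CH:3]/[C:1](C)=O` is an azomethine ylide. The methylene end C2 carries the formal negative charge, N7 carries the formal positive charge and a methyl group, N7 is double-bonded to C3, and C3 bears the acetyl group through its carbonyl carbon C1. So the chain C2, N7, C3 offers two carbon ends. `[CH:4]#[C:5]C` is propyne: C4 is the terminal carbon with its hydrogen, C5 holds the methyl group, and the two are joined by a triple bond.

Now pair the ends. C2 bonds to the methyl-bearing C5, and the acetyl-bearing C3 bonds to the terminal C4. The product `C[C:1](=O)[C@H:3]1[CH:4]=[C:5](C)[CH2:2][N:7]1C` has a five-membered ring of one nitrogen and four carbons. C4-C5 drops to a double bond, and that is the one carbon-carbon double bond in the ring as drawn. N7 ends neutral with three single bonds, to its methyl group, C2 and C3, and both formal charges are gone. C2 keeps its two hydrogens and is now the ring methylene between N7 and C5. C4 keeps its hydrogen and stands between C3 and C5. C3 is bonded to N7, C4, C1 and its hydrogen: four different substituents, so the product has a stereocentre there, drawn as one configuration. C1 keeps its double bond to oxygen as drawn. No atom leaves: all eight carbons of the two reactants are in the product.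

The transition state between these two ends has the acetyl carbonyl group s-cis to the reacting N7-C3 double bond. How high is that saddle point?

No structure was relaxed in a solvent: each number there rests on single points at the gas-phase geometries and is set against the gas phase; energies are electronic, at B3LYP-D3(BJ)/def2-SVP, the barrier counted from the complex of the two partners; 0.5 kcal/mol or less counts as about the same.

The calculation gives the step a barrier of 10.9 kcal/mol in the gas phase.

The conductor-like model raises the barrier by 1.1 kcal/mol in acetonitrile and raises it by 0.5 kcal/mol in toluene: the second counts as about the same as in the gas phase.

SMD raises the barrier by 0.8 kcal/mol in acetonitrile and raises it by 0.2 kcal/mol in toluene: the second counts as about the same as in the gas phase.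

The conductor-like model and SMD lie within 0.5 kcal/mol of each other in the barrier, for each solvent.

Charges are IAO charges.

The labelled atoms are the carbonyl carbon C1, the methylene end C2, the acetyl-bearing C3, the alkyne carbons C4 and C5, and the nitrogen N7; at them C3-C4 and C2-C5 form and C4-C5 drops to a double bond.

The labelled atoms bear 0.13 e less charge, whatever its sign, at the transition state than at the reactant end of the path.

Take 100 steps computed alike whose labelled atoms bear over 0.10 e less charge, signs aside, at the transition state: acetonitrile in the conductor-like model lowers the barrier in 31 of them, leaves it about the same in 36 and raises it in 33; this step is among the 33 with the higher barrier; in SMD acetonitrile raises this step's barrier.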